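`N#Cc1cccc([N:6]=[N+:4]=[N-:8])c1.C/[CH:5]=[CH:7]/CC#N`

Let us write up the bonds we have to make, N6-C5 and N8-C7, beside the whole step: `N#Cc1cccc([N:6]=[N+:4]=[N-:8])c1.C/[CH:5]=[CH:7]/CC#N>>C[C@@H:5]1[N:6](c2cccc(C#N)c2)[N:4]=[N:8][C@H:7]1CC#N`. N6-N4 drops to a single bond, and C5-C7 drops to a single bond. As drawn, from left to right, this step is a 1,3-dipolar cycloaddition of an azide to an alkene.

Look at what the drawing asks of us. N6 carries the benzene ring with its cyano group, and it ends up bonded to C5, the carbon with the methyl group. N8 ends up bonded to C7, the carbon with the cyanomethyl group. The product holds a ring of five atoms: C5, N6, N4, N8 and C7.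

We locate the saddle point of this step at B3LYP-D3(BJ)/def2-SVP, and the minima on both sides are optimised at that level too. At the saddle point the reacting atoms form a ring of five atoms. Every other level we bring in is a single point on those same structures. That leaves two questions on the board. How high is this saddle point above the separated molecules, and how far does that number differ from level to level?

The level is B3LYP-D3(BJ)/def2-SVP in the gas phase, the energies are given in electronic energy and a barrier is counted from the separated molecules, unless something else is named. We begin with the level that located the structures, and the calculation gives a barrier of 11.7 kcal/mol at B3LYP-D3(BJ)/def2-SVP in the gas phase, in electronic energy, above the separated molecules. Our next single point brings a barrier of 21.0 kcal/mol at M06-2X/def2-TZVP//B3LYP-D3(BJ)/def2-SVP in the gas phase, in electronic energy, above the separated molecules. The remaining one brings a barrier of 16.2 kcal/mol at ωB97X-D/def2-SVP//B3LYP-D3(BJ)/def2-SVP in the gas phase, in electronic energy, above the separated molecules.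

Now we turn to the other end of the step: how much energy separates `C[C@H]1[C@H](CC#N)N=NN1c1cccc(C#N)c1` from the two reactants? The level of the optimisation yields a -29.4 kcal/mol reaction energy at B3LYP-D3(BJ)/def2-SVP in the gas phase, in electronic energy, between the separate, relaxed molecules of the two sides. The next single point comes out with a -28.6 kcal/mol reaction energy at M06-2X/def2-TZVP//B3LYP-D3(BJ)/def2-SVP in the gas phase, in electronic energy, between the separate, relaxed molecules of the two sides. The remaining one comes out with a -36.3 kcal/mol reaction energy at ωB97X-D/def2-SVP//B3LYP-D3(BJ)/def2-SVP in the gas phase, in electronic energy, between the separate, relaxed molecules of the two sides.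

Back to the saddle point: how far does each single point sit from the barrier we began with? Going from B3LYP-D3(BJ)/def2-SVP to M06-2X/def2-TZVP//B3LYP-D3(BJ)/def2-SVP, in electronic energy in the gas phase, raises the barrier, counted from the separated molecules, by 9.3 kcal/mol. For the remaining single point, going from B3LYP-D3(BJ)/def2-SVP to ωB97X-D/def2-SVP//B3LYP-D3(BJ)/def2-SVP, in electronic energy in the gas phase, raises the barrier, counted from the separated molecules, by 4.5 kcal/mol.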